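Read as drawn, `NC(=O)[CH:3]=[CH2:2].Fc1c(F)c(F)c([C:4](=[O:7])[O:5][OH:1])c(F)c1F>>NC(=O)[C@H:3]1[CH2:2][O:1]1.Fc1c(F)c(F)c([C:4]([OH:7])=[O:5])c(F)c1F` has a primary amide group on one carbon of a carbon-carbon double bond and a pentafluorophenyl ring on the carbonyl carbon of a peracid. The step drawn here, read from left to right, is an epoxidation of an alkene by a peracid (the Prilezhaev reaction).

What stands on the two alkene carbons? C3 carries one hydrogen and the carbonyl carbon of the amide group, whose nitrogen bears two hydrogens. C2 is a methylene end, with two hydrogens and its double bond to C3.

What does the peracid bring to the step? C4 is bonded to a carbon of the aromatic ring, holds O7 as its carbonyl oxygen and is joined by a single bond to O5. O5 is bonded to O1, and O1 carries H1. The aromatic ring has six carbons, and fluorine sits on each of the five that do not bear the peracid group.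

Where does O1 go? It passes from the peracid to the alkene: O1-O5 breaks, C2-O1 forms and C3-O1 forms. It also parts with its hydrogen: O1-H1 breaks and H1-O7 forms, within the same molecule.

What happens to the remaining bonds? C2-C3 drops to a single bond. In the peracid part, O5-C4 rises to a double bond and C4-O7 drops to a single bond.

What is new in the products? The epoxide has a three-membered ring of C2, C3 and O1, with the amide group on C3 and two hydrogens on C2. The other product is pentafluorobenzoic acid, with the former H1 now on O7.

Electronic energies in the gas phase, barriers from the separated molecules; both levels on geometries from B3LYP-D3(BJ)/def2-SVP. From B3LYP/def2-SVP to B3LYP-D3(BJ)/def2-SVP this step's barrier goes from 15.2 kcal/mol to 11.3 kcal/mol: by -3.9 kcal/mol. Over 149 steps of the class, computed alike, that change has a median of -4.3 kcal/mol; its middle eight tenths run from -5.4 kcal/mol to -3.5 kcal/mol: this step lies inside that span. A next step of this class computed alike: its barrier at B3LYP/def2-SVP plus the class's median, give or take 1.1 kcal/mol, is what to expect at B3LYP-D3(BJ)/def2-SVP: it held in eight of ten or more of these steps. Tried on this step: 10.9 kcal/mol expected, 11.3 kcal/mol found at B3LYP-D3(BJ)/def2-SVP: off by 0.4 kcal/mol, inside the allowance.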